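Start with what hangs on the reacting carbons in `CO[CH:7]=[C:2]=O.CC(C)[C:4](C)=[C:1]=O>>CO[C@H:7]1[C:2](=O)[C@:4](C)(C(C)C)[C:1]1=O`: C7 carries a methoxy group and one hydrogen, while C4 carries a methyl group and an isopropyl group and no hydrogen. The step drawn here, read from left to right, is a [2+2] cycloaddition of two ketenes to a cyclobutane-1,3-dione.

The partner `CO[CH:7]=[C:2]=O` is methoxyketene: C7 is double-bonded to C2, and C2 is double-bonded to oxygen. The other partner, `C[C:4](=[C:1]=O)C(C)C`, is isopropylmethylketene, with C4 double-bonded to C1 and C1 double-bonded to oxygen. The product `CO[C@H:7]1[C:2](=O)[C@:4](C)(C(C)C)[C:1]1=O` is one molecule with a four-membered carbon ring, and that ring runs C7, C2, C4, C1 and back to C7. Two bonds form: C7-C1 joins the methoxy-bearing carbon to the central carbon of the other ketene, and C2-C4 joins the central carbon of methoxyketene to the carbon with the methyl and isopropyl groups. C7-C2 drops to a single bond, and C4-C1 drops to a single bond. In the product, C2 and C1 are ketone carbons.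

Reaction energies are differences between the separate, relaxed molecules of the two sides; all energies are electronic energies in the gas phase; the geometries come from B3LYP-D3(BJ)/def2-SVP and stay the same at both levels. For this step the calculation gives a reaction energy of -36.5 kcal/mol at B3LYP-D3(BJ)/def2-SVP and of -29.5 kcal/mol at B3LYP-D3(BJ)/def2-TZVP: a shift of +7.0 kcal/mol. For this class (52 counted steps), the shift has a median of +6.9 kcal/mol, eight of ten from +6.0 kcal/mol to +8.0 kcal/mol; this step, one of those counted, lies inside that span. On a further step of the class, add 6.9 kcal/mol to the value at B3LYP-D3(BJ)/def2-SVP, and the result estimates that step's reaction energy at B3LYP-D3(BJ)/def2-TZVP, give or take 1.1 kcal/mol (how far that span reaches from its median); such a margin covers the move from one level to the other and says nothing of the error left at the second. On this step: -36.5 kcal/mol plus 6.9 kcal/mol gives -29.6 kcal/mol, where B3LYP-D3(BJ)/def2-TZVP gives -29.5 kcal/mol; the difference, 0.1 kcal/mol, is inside the margin. This step's reaction energy is better taken from ωB97M-V/def2-TZVP, which on the same geometries gives -37.1 kcal/mol.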